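How much energy does the step drawn below cost?

`O=S([c:2]1[c:10]([O:8][C:12]([CH:9]=[CH2:6])(C)C)[cH:11][cH:7][c:3]2c1ccc(-c1cccc(c1)O)c2)(c1ccc(cc1)C)=O>>[C:10]1(=[O:8])[C:2](=c2ccc(-c3cc(O)ccc3)c[c:3]2=[CH:7][C@@H:11]1[CH2:6][CH:9]=[C:12](C)C)S(=O)(=O)c1ccc(cc1)C`

Which bonds have to form and which have to break? Set side by side, the two structures show that C6-C11 forms and C12-O8 breaks. The drawing shows the Claisen rearrangement of an allyl aryl ether.

What sits on the reacting atoms? In the reactant O8 joins the ring carbon C10 to C12, and C12 carries two methyl groups and C9, which is doubly bonded to the terminal carbon C6. C11 is a ring carbon with one hydrogen, bonded to C10 and C7. Next to C10 stands C2, which bears the sulfonyl group.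

What else differs between the two drawings? In the product O8-C10 rises to a double bond, C6-C9 becomes single and C9-C12 rises to a double bond. C11 there bears hydrogen, C6, C7 and C10, and the two methyl groups stand on C12. C2 keeps its sulfonyl group.

How long are the two reacting bonds at the transition state, and how do they compare with the structures on either side? The saddle point shows 2.16 Å for C6-C11 and 2.31 Å for C12-O8 in the transition state. The structures on either side have C12-O8 at 1.47 Å at the path's reactant end and C6-C11 measuring 1.57 Å at the product end.

What are the bond orders at the transition state? Throughout, bond orders are Wiberg values, by GFN2-xTB. The two reacting bonds stand at a C6-C11 bond order of 0.33 at the transition state and a C12-O8 bond order of 0.16. Within the chain of C6, C9 and C12, the transition state has a C6-C9 bond order of 1.45 and a C9-C12 bond order of 1.44. The oxygen and its ring carbon show an O8-C10 bond order of 1.50. The ring bonds around C7 and C10 show a C11-C7 bond order of 1.36, a C7-C3 bond order of 1.39 and a C10-C2 bond order of 1.22.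

How high does the barrier lie? For the energies, the measure is gas-phase electronic energy, from the minimum on the reactant side, if nothing else is said. The neural network potential OrbMol v2 yielded the coordinates and energies. The calculation shows a barrier that comes to 38.6 kcal/mol. The path was traced from a single initial conformer.

And where does the product lie? This step has a reaction energy of 21.1 kcal/mol between the minima at either end. The potential stands in for ωB97M-V with def2-TZVPD. The energy of the saddle point was lowered by three tenths of a kcal/mol, a correction fitted to DFT on steps of this kind.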